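Let us start with what is drawn on the board. One partner is `O=[C:1]=[CH:5]Br`: C1 is the middle carbon of the cumulated unit, doubly bonded to oxygen on one side and to C5 on the other, and C5 carries a hydrogen and the bromine. The other partner is `[CH:9]1=[CH:4]OCC1`, a five-membered ring with one oxygen; C4 is bonded to that oxygen, and C9 is joined to a ring methylene. In the product `O=[C:1]1[C@H:5](Br)[C@H:9]2CCO[C@@H:4]12` a four-membered ketone ring is fused to the oxygen ring. To get there, C5-C9 forms and C1-C4 forms, while C5-C1 drops to a single bond and C4-C9 drops to a single bond.

What would one say from the structures alone? The forecaster reasoned that C1 is the electrophilic site of its partner and that the bromine on C5 depletes it further. It reasoned that the ring oxygen polarises the double bond, that C9 is the nucleophilic end, and that C4 could best carry positive charge. The forecaster judged that joining C1 to C4 and C5 to C9 goes against this polarity. It therefore expected less help from charge transfer at the transition state and a barrier above that of a well-matched pairing. The forecaster still expected it to stay under that of an unactivated alkene, since oxygen and bromine should polarise both partners. For the reaction energy, the forecaster reasoned that trading two pi bonds for two new sigma bonds and a normal ketone should release much energy, and that this gain should outweigh the cost of the fused four-membered ring.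

Now we need energies, and a convention for them: what follows is electronic energy at ωB97M-V/def2-TZVP on geometries from B3LYP-D3(BJ)/def2-SVP in the gas phase wherever nothing else is named, with each barrier counted from the separated molecules. For our saddle point the calculation gives a barrier of 23.9 kcal/mol in electronic energy above the separated molecules at ωB97M-V/def2-TZVP//B3LYP-D3(BJ)/def2-SVP in the gas phase. On the height of that climb, the blind forecast of 24.0 kcal/mol for the barrier in electronic energy above the separated molecules at ωB97M-V/def2-TZVP//B3LYP-D3(BJ)/def2-SVP in the gas phase lies 0.1 kcal/mol over the calculated value and counts as a hit. The product side comes out with a -29.9 kcal/mol reaction energy in electronic energy between the separate, relaxed molecules of the two sides at ωB97M-V/def2-TZVP//B3LYP-D3(BJ)/def2-SVP in the gas phase. The blind forecast of -36.0 kcal/mol for the reaction energy in electronic energy between the separate, relaxed molecules of the two sides at ωB97M-V/def2-TZVP//B3LYP-D3(BJ)/def2-SVP in the gas phase lies 6.1 kcal/mol under the calculated value.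

One saddle point, then, and which other numbers carry the same name? Keeping the geometries fixed and changing the level, the barrier in electronic energy above the separated molecules in the gas phase, always with the saddle point and the minima on both sides as optimised at B3LYP-D3(BJ)/def2-SVP, comes to 18.2 kcal/mol at B3LYP-D3(BJ)/def2-SVP, 15.0 kcal/mol at PBE0-D3(BJ)/def2-SVP, 16.3 kcal/mol at PBE0-D3(BJ)/def2-TZVP, 21.8 kcal/mol at ωB97X-D/def2-SVP and 23.9 kcal/mol at ωB97M-V/def2-TZVP. Written as shifts, set against B3LYP-D3(BJ)/def2-SVP, PBE0-D3(BJ)/def2-SVP//B3LYP-D3(BJ)/def2-SVP lowers the barrier, counted from the separated molecules, by 3.1 kcal/mol, both in electronic energy in the gas phase. With the bigger basis, set against B3LYP-D3(BJ)/def2-SVP, PBE0-D3(BJ)/def2-TZVP//B3LYP-D3(BJ)/def2-SVP lowers the barrier, counted from the separated molecules, by 1.8 kcal/mol, both in electronic energy in the gas phase. In the other direction, set against B3LYP-D3(BJ)/def2-SVP, ωB97X-D/def2-SVP//B3LYP-D3(BJ)/def2-SVP raises the barrier, counted from the separated molecules, by 3.6 kcal/mol, both in electronic energy in the gas phase.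

We close with the medium. For toluene, going from the gas phase to a conductor-like polarizable continuum model of toluene at B3LYP-D3(BJ)/def2-SVP, in electronic energy, lowers the barrier, counted from the separated molecules, by 2.6 kcal/mol, and going from the gas phase to the SMD (solvation model based on density) continuum model of toluene at B3LYP-D3(BJ)/def2-SVP, in electronic energy, lowers the barrier, counted from the separated molecules, by 2.8 kcal/mol. For acetonitrile, going from the gas phase to a conductor-like polarizable continuum model of acetonitrile at B3LYP-D3(BJ)/def2-SVP, in electronic energy, lowers the barrier, counted from the separated molecules, by 5.2 kcal/mol, and going from the gas phase to the SMD (solvation model based on density) continuum model of acetonitrile at B3LYP-D3(BJ)/def2-SVP, in electronic energy, lowers the barrier, counted from the separated molecules, by 6.0 kcal/mol.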